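`[H]/N=[C:3]([C:6](C)=O)/[CH:4]=[CH:1]\[CH3:7]`

Reading this as someone who makes molecules, I start with the ring in which the bonds change: at the saddle point the reacting atoms form a ring of six, namely H7, C7, C1, C4, C3 and C6. The starting material is `[H]/N=[C:3](/[CH:4]=[CH:1]\[CH3:7])[C:6](C)=O`, an imine whose carbon C3 carries an acetyl group through C6 and a propenyl chain through C4. The chain runs C4, C1, C7, and C7 is the methyl end that holds H7.

The whole change is `[H]/N=[C:3]([C:6](C)=O)/[CH:4]=[CH:1]\[CH3:7]>>C[CH:6]=O.N=[C:3]=[CH:4][CH:1]=[CH2:7]`. Around the ring, C7-H7 breaks and C6-H7 forms, so the hydrogen passes from the methyl end to the carbonyl carbon. C6-C3 breaks, and the acetyl group leaves with its new hydrogen as acetaldehyde, `CC=O`. In what remains, C7-C1 rises to a double bond, C4-C1 drops to a single bond, and C3-C4 rises to a double bond. That gives `[CH2:7]=[CH:1][CH:4]=[C:3]=N`, in which C3 is doubly bonded to nitrogen on one side and to C4 on the other.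

One molecule goes in, two come out, and a carbon-carbon bond is given up along the way. How high is the climb to that saddle point? How does the energy of the two fragments stand against the starting imine? And how far does each number differ when other levels are applied to the same optimised structures?

A word on conventions comes before any energy: what follows is electronic energy at B3LYP-D3(BJ)/def2-SVP in the gas phase wherever nothing else is named, with each barrier counted from the minimum at the reactant end of the path. The geometry's own level yields a barrier in electronic energy above the minimum at the reactant end of the path at B3LYP-D3(BJ)/def2-SVP in the gas phase that comes to 58.6 kcal/mol. For the two products the calculation finds a reaction energy in electronic energy between the minima at the two ends of the path at B3LYP-D3(BJ)/def2-SVP in the gas phase that comes to 25.3 kcal/mol.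

Now the single points, beginning with the level whose name stands closest to the geometry's own. Here the step has a barrier in electronic energy above the minimum at the reactant end of the path at B3LYP/def2-SVP//B3LYP-D3(BJ)/def2-SVP in the gas phase that comes to 59.9 kcal/mol. As a shift, going from B3LYP-D3(BJ)/def2-SVP to B3LYP/def2-SVP//B3LYP-D3(BJ)/def2-SVP, in electronic energy in the gas phase, raises the barrier, counted from the minimum at the reactant end of the path, by 1.3 kcal/mol. The products come with a reaction energy in electronic energy between the minima at the two ends of the path at B3LYP/def2-SVP//B3LYP-D3(BJ)/def2-SVP in the gas phase that comes to 22.5 kcal/mol.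

The next level in the series assigns the step a barrier in electronic energy above the minimum at the reactant end of the path at M06-2X/def2-TZVP//B3LYP-D3(BJ)/def2-SVP in the gas phase that comes to 64.2 kcal/mol. Against the starting value, going from B3LYP-D3(BJ)/def2-SVP to M06-2X/def2-TZVP//B3LYP-D3(BJ)/def2-SVP, in electronic energy in the gas phase, raises the barrier, counted from the minimum at the reactant end of the path, by 5.6 kcal/mol. Its companion number is a reaction energy in electronic energy between the minima at the two ends of the path at M06-2X/def2-TZVP//B3LYP-D3(BJ)/def2-SVP in the gas phase that comes to 25.8 kcal/mol.

The remaining level returns a barrier in electronic energy above the minimum at the reactant end of the path at ωB97M-V/def2-TZVP//B3LYP-D3(BJ)/def2-SVP in the gas phase that comes to 65.9 kcal/mol. The fragments come with a reaction energy in electronic energy between the minima at the two ends of the path at ωB97M-V/def2-TZVP//B3LYP-D3(BJ)/def2-SVP in the gas phase that comes to 27.2 kcal/mol. For the barrier, going from B3LYP-D3(BJ)/def2-SVP to ωB97M-V/def2-TZVP//B3LYP-D3(BJ)/def2-SVP, in electronic energy in the gas phase, raises the barrier, counted from the minimum at the reactant end of the path, by 7.3 kcal/mol.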